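The question is which bonds have to be made and which broken in `CC[O:9][C@:7]1(CC(C)C)[N:8]=[N:3]1>>CC[O:9][C:7]CC(C)C.[N:8]#[N:3]`, and what stands on each side of the arrow.

The step drawn here, read from left to right, is a loss of dinitrogen from a diazirine to a carbene.

C7-N8 and C7-N3 break, and no new bond joins two atoms that were apart on the reactant side. N8-N3 is drawn double in the reactant and triple in the product. The left side is one neutral molecule, the diazirine. It holds a three-membered ring of one carbon and two nitrogen atoms. The ring carbon C7 is drawn with four bonds: to N8, to N3, to O9 of an ethoxy group, and to the methylene carbon of an isobutyl group. That methylene carbon is joined to a carbon bearing two methyl groups and one hydrogen. N8 and N3 carry no substituent, and each is bonded to C7 and to the other nitrogen. The right side holds two neutral molecules. One is the carbene, in which C7 is drawn with two bonds, to O9 and to the methylene carbon. The other is dinitrogen, which holds N8 and N3 and no further atom.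

By reaction energy is meant the difference between the separate, relaxed molecules of the two sides; only the level of the energy changes: the geometries are those of B3LYP-D3(BJ)/def2-SVP; the energies are electronic, in the gas phase. The reaction energy of this step is -0.4 kcal/mol at M06-2X/def2-TZVP, -3.0 kcal/mol at ωB97M-V/def2-TZVP: the reaction energy shifts by -2.6 kcal/mol. In this class, with 107 steps counted, the same change of level shifts the reaction energy by -2.6 kcal/mol in the median, by -2.9 kcal/mol to -1.8 kcal/mol in eight of ten; this step is among those counted and lies inside that span. On a further step of the class, its reaction energy at M06-2X/def2-TZVP less 2.6 kcal/mol stands for the one at ωB97M-V/def2-TZVP; the margin is 0.8 kcal/mol, that span's farthest reach from its median; what the margin covers is the shift's spread among the counted steps, not the error of either level. On this step -0.4 kcal/mol less 2.6 kcal/mol gives -3.0 kcal/mol, which is the value computed at ωB97M-V/def2-TZVP to the tenth.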